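You start with the groups on the reacting atoms, and here they are in the drawing: `Clc1cccc([S@@:2]([S:7][CH3:5])=[O:6])c1>>[CH2:5]=[S:7].Clc1cccc([S:2][OH:6])c1`. As drawn, from left to right, this step is a syn elimination of a thiosulfinate over five centres, giving a thiocarbonyl compound and a sulfenic acid. What sits on the sulfur S2? Three partners: O6 through a double bond, S7 through a single bond, and a phenyl ring with a chlorine meta to S2. And on S7? Besides S2 there is the methyl carbon C5, which carries H5 and two further hydrogens. S2 is drawn as a stereocentre on the left and as none on the right. The left side is one molecule, the thiosulfinate, and the right side holds two. Which bond is new? H5-O6 forms. Which bonds are gone? H5-C5 breaks and S7-S2 breaks, and H5 passes from C5 to O6. What happens between C5 and S7? C5-S7 rises to a double bond. The thiocarbonyl compound on the right has C5 as a methylene end, bonded to S7 and its two hydrogens. In the sulfenic acid, S2 bears the chlorophenyl ring and a single bond to O6, and O6 bears the former H5. Both levels are run on one set of geometries, from B3LYP-D3(BJ)/def2-SVP; each reaction energy is taken between the separate, relaxed molecules of the two sides; all energies are electronic energies in the gas phase. The reaction energy of this step is 13.3 kcal/mol at B3LYP/def2-SVP, 20.4 kcal/mol at B3LYP-D3(BJ)/def2-SVP; the shift is +7.1 kcal/mol. Over 96 counted steps of this class, the shift has its median at +7.7 kcal/mol; +6.2 kcal/mol to +8.9 kcal/mol holds eight of ten; this step, one of those counted, lies inside that span. As to a further step of the class, add 7.7 kcal/mol to the value at B3LYP/def2-SVP, and the result estimates that step's reaction energy at B3LYP-D3(BJ)/def2-SVP, usually to within 1.5 kcal/mol, as far as that span reaches from the median; it is the shift's spread that the margin measures: how near either level comes to the true value is another matter. On this step: 13.3 kcal/mol plus 7.7 kcal/mol gives 21.0 kcal/mol, where B3LYP-D3(BJ)/def2-SVP gives 20.4 kcal/mol, a gap of 0.6 kcal/mol, inside the margin; without the median shift the two values lie 7.1 kcal/mol apart.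

How often such an estimate holds was counted on some computed cases of the class; for further cases it may hold less often.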